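The acetyl member: `CC(=O)c1cccc(-[c:7]2[n:3][s:9][c:2](=O)[o:1]2)c1>>CC(=O)c1cccc([C:7]#[N+:3][S-:9])c1.O=[C:2]=[O:1]`. The cyclopentyl member: `O=[c:2]1[o:1][c:7](-c2cccc(C3CCCC3)c2)[n:3][s:9]1>>O=[C:2]=[O:1].c1cc(C2CCCC2)cc([C:7]#[N+:3][S-:9])c1`. Read from left to right, both reactions drawn here are of one class: each is a loss of carbon dioxide from a 1,3,4-oxathiazol-2-one to a nitrile sulfide.

The single change between the two structures lies on the benzene ring: the acetyl member carries an acetyl group at the place where the cyclopentyl member carries a cyclopentyl group. The acetyl group is bound to the benzene ring through its carbonyl carbon, the cyclopentyl group through one carbon of a saturated five-membered ring. Each reactant is a benzene ring with two substituents in a meta relationship: this varied group and a five-membered heterocycle. The heterocycle holds, in ring order, O1, C2, S9, N3 and C7. C2 carries an exocyclic carbonyl oxygen, and C7 is bonded to the benzene ring. In both reactions, C7-O1 breaks and S9-C2 breaks, and the heterocycle opens. C2-O1 rises to a double bond. C7-N3 is drawn as a triple bond in the product. The nitrogen-sulfur bond remains. The varied group sits neither on a reacting atom nor next to one: it is further off, on the benzene carbon meta to the carbon bonded to C7, and none of its bonds changes. Each reaction gives two products. One is carbon dioxide, made up of C2, O1 and the exocyclic oxygen. The other is a nitrile sulfide, the chain C7, N3, S9, with a formal positive charge on N3 and a formal negative charge on S9, and with the substituted benzene ring on C7.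

The energies in both media rest on the geometries optimised in the gas phase; either member's barrier starts from the reactant at its lowest located minimum; a gap is called only where it is larger than 1.0 kcal/mol; every barrier below is an electronic energy at B3LYP-D3(BJ)/def2-SVP. The barriers in the gas phase are 34.7 kcal/mol for the acetyl member and 33.5 kcal/mol for the cyclopentyl member, a gap of 1.2 kcal/mol with the cyclopentyl member as the lower. In a conductor-like polarizable continuum model of acetonitrile the calculation gives 33.3 kcal/mol for the acetyl member and 32.2 kcal/mol for the cyclopentyl member, a gap of 1.1 kcal/mol with the cyclopentyl member as the lower. Between the gas phase and the conductor-like model of acetonitrile the two barriers move by -1.4 kcal/mol (the acetyl member) and -1.3 kcal/mol (the cyclopentyl member); the gap between the two, counted as the cyclopentyl member's barrier less the acetyl member's, changes from -1.2 kcal/mol to -1.1 kcal/mol, by 0.1 kcal/mol. Among 189 counted pairs that 157 reactions of the class form, the median size of a barrier's move is 1.1 kcal/mol, that of a gap's move 0.5 kcal/mol; 1.3 kcal/mol or less holds for eight of ten gaps; the order that is called in the gas phase, in 73 pairs, stands in the conductor-like model of acetonitrile in 51, is turned round in none and is too close to call in 22; this pair is among those counted. As for a further pair of this class, what the gap is in the gas phase serves as the estimate in the conductor-like model of acetonitrile, and 1.3 kcal/mol is what eight of ten keep within; a barrier by itself moves by 1.1 kcal/mol in the median, at least twice as far as a gap (0.5 kcal/mol); these numbers are on the change of medium alone, not on how true the continuum model is. This pair's own move of the gap, 0.1 kcal/mol, lies within the 1.3 kcal/mol of eight in ten; the pair's order holds: the cyclopentyl member has the lower barrier in the gas phase and in the conductor-like model of acetonitrile.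

How often such an estimate holds was counted on some computed cases of the class; for further cases it may hold less often.

Outside that comparison, on the same geometries, the more reliable ωB97M-V/def2-TZVP gives gas-phase barriers of 42.3 kcal/mol for the acetyl member and 41.0 kcal/mol for the cyclopentyl member.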